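Two groups mark the ends of the chain in `F/[CH:9]=[CH:11]/[CH:3]=[CH:7]\[CH:1]=[CH:6]/[CH2:4]c1ccccc1>>F[CH2:9]\[CH:11]=[CH:3]/[CH:7]=[CH:1]\[CH:6]=[CH:4]/c1ccccc1`: a fluorine atom on C9 and a phenyl ring on C4. C4 is the saturated carbon of the reactant and carries H4, while C9 belongs to a double bond, and running from C9 towards C4 the chain holds three double bonds: C11-C9, C7-C3 and C6-C1.

As drawn, from left to right, this step is a [1,7]-sigmatropic hydrogen shift.

H4-C4 breaks and H4-C9 forms. C6-C1, C7-C3 and C11-C9 drop to single bonds, and C4-C6, C1-C7 and C3-C11 rise to double bonds. As drawn, the product has its fluorine on a saturated carbon, C9, and the phenyl ring is attached to C4, now a carbon of a double bond.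

One saddle point links these two structures. It and the minima on both sides were optimised at B3LYP-D3(BJ)/def2-SVP, and every other level is a single point on those geometries. What does a change of level do to the barrier of this one step? How high is the barrier at each level, and what reaction energy goes with each?

The level is B3LYP-D3(BJ)/def2-SVP in the gas phase and the energies are given in electronic energy, unless something else is named; a barrier is counted from the reactant at its lowest located minimum.

Three single points stand beside the geometry's own level. The first shares the basis set of the optimisation, and there going from B3LYP-D3(BJ)/def2-SVP to B3LYP/def2-SVP//B3LYP-D3(BJ)/def2-SVP, in electronic energy in the gas phase, raises the barrier, counted from the reactant at its lowest located minimum, by 6.3 kcal/mol. The second shares that basis set too, under another functional, and here going from B3LYP-D3(BJ)/def2-SVP to ωB97X-D/def2-SVP//B3LYP-D3(BJ)/def2-SVP, in electronic energy in the gas phase, raises the barrier, counted from the reactant at its lowest located minimum, by 2.6 kcal/mol. The third differs in functional and basis set alike, and for this one going from B3LYP-D3(BJ)/def2-SVP to ωB97M-V/def2-TZVP//B3LYP-D3(BJ)/def2-SVP, in electronic energy in the gas phase, raises the barrier, counted from the reactant at its lowest located minimum, by 6.9 kcal/mol.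

The barriers themselves come in the same order. The starting figure is a barrier of 21.7 kcal/mol in electronic energy above the reactant at its lowest located minimum at B3LYP-D3(BJ)/def2-SVP in the gas phase. The first single point gives a barrier of 28.0 kcal/mol in electronic energy above the reactant at its lowest located minimum at B3LYP/def2-SVP//B3LYP-D3(BJ)/def2-SVP in the gas phase. The second gives a barrier of 24.3 kcal/mol in electronic energy above the reactant at its lowest located minimum at ωB97X-D/def2-SVP//B3LYP-D3(BJ)/def2-SVP in the gas phase. The third gives a barrier of 28.6 kcal/mol in electronic energy above the reactant at its lowest located minimum at ωB97M-V/def2-TZVP//B3LYP-D3(BJ)/def2-SVP in the gas phase.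

Now the reaction energies, again level by level. The geometry's own level has a reaction energy of 0.5 kcal/mol in electronic energy between the separate, relaxed molecules of the two sides at B3LYP-D3(BJ)/def2-SVP in the gas phase. The first single point has a reaction energy of 0.3 kcal/mol in electronic energy between the separate, relaxed molecules of the two sides at B3LYP/def2-SVP//B3LYP-D3(BJ)/def2-SVP in the gas phase. The second has a reaction energy of 1.9 kcal/mol in electronic energy between the separate, relaxed molecules of the two sides at ωB97X-D/def2-SVP//B3LYP-D3(BJ)/def2-SVP in the gas phase. The third has a reaction energy of 1.1 kcal/mol in electronic energy between the separate, relaxed molecules of the two sides at ωB97M-V/def2-TZVP//B3LYP-D3(BJ)/def2-SVP in the gas phase.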